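Read as drawn, the first molecule, `CC(=O)[N-:8][N+:9](C)=[CH2:2]`, offers a chain of three atoms. C2 is a bare methylene end. N9, the central nitrogen, bears a methyl group and carries the formal positive charge. N8, the outer nitrogen, bears the acetyl group and carries the formal negative charge. The second molecule, `c1cncc([C:6]#[CH:7])c1`, is a terminal alkyne: C6 bears the pyridine ring, attached through the third position of that ring, and C7 bears only a hydrogen. The two ends of each molecule differ, so two orientations are open, and each of them forms two new bonds and closes a ring.

In the substituted carbon at carbon path, `CC(=O)[N-:8][N+:9](C)=[CH2:2].c1cncc([C:6]#[CH:7])c1>>CC(=O)[N:8]1[N:9](C)[CH2:2][C:6](c2cccnc2)=[CH:7]1`, C2-C6 forms and N8-C7 forms. In the substituted carbon at nitrogen path, `CC(=O)[N-:8][N+:9](C)=[CH2:2].c1cncc([C:6]#[CH:7])c1>>CC(=O)[N:8]1[N:9](C)[CH2:2][CH:7]=[C:6]1c1cccnc1`, the pairing is reversed: C2-C7 forms and N8-C6 forms. The pyridine-bearing carbon therefore ends up beside the methylene carbon in the first product and beside N8 in the second. On both paths C2-N9 drops to a single bond, and C6-C7 is drawn as a double bond in both products.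

From these structures the forecaster reasoned that the acetyl group would pull electron density away from N8. It reasoned, mistakenly, that the filled orbital of the dipole would sit mainly on C2; in an azomethine imine such as this, that orbital is largest on the outer nitrogen, N8. The forecaster expected that the pyridine ring would lower the empty orbital of the alkyne and concentrate its coefficient on C7. On the forecaster's premises, the main orbital interaction should then pair C2 with C7, leaving N8 to close on C6. The forecaster thought that bonding C2 to the aryl-bearing carbon would cost more than the reverse arrangement. The forecaster expected that the substituted carbon at nitrogen path would have the lower barrier.

Unless something else is named, barriers are counted from the separated molecules and given in electronic energy, in the gas phase, at ωB97M-V/def2-TZVP//B3LYP-D3(BJ)/def2-SVP. The blind forecast that the substituted carbon at nitrogen path would have the lower barrier does not hold: the barrier in electronic energy above the separated molecules at ωB97M-V/def2-TZVP//B3LYP-D3(BJ)/def2-SVP in the gas phase on the substituted carbon at nitrogen path, 12.2 kcal/mol, and that on the substituted carbon at carbon path, 13.0 kcal/mol, are about the same.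

The saddle points come next, and the bond orders are of Wiberg's kind, in the IAO basis and the charges are IAO charges, at B3LYP-D3(BJ)/def2-SVP. One optimised structure has 2.37 Å for C2-C6 and 2.14 Å for N8-C7 at the transition state of the substituted carbon at carbon path. There, N8-C7 and C2-C6 are about equally far along at the transition state of the substituted carbon at carbon path. The other optimised structure has 2.14 Å for C2-C7 and 2.56 Å for N8-C6 at the transition state of the substituted carbon at nitrogen path, and at the transition state of the substituted carbon at nitrogen path, N8-C6 is less advanced than C2-C7. On the position of these saddle points along the way to the products, the transition state is early in both paths.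

Returning to the energies, the barrier in electronic energy above the separated molecules at ωB97M-V/def2-TZVP//B3LYP-D3(BJ)/def2-SVP in the gas phase of the substituted carbon at carbon path and that of the substituted carbon at nitrogen path lie 0.8 kcal/mol apart, which counts as about the same. The substituted carbon at nitrogen path and the substituted carbon at carbon path lie too close to name a winner.

The charges can be set beside each other atom by atom. At the methylene end, the charge on C2 at the transition state of the substituted carbon at nitrogen path, -0.15 e, and that at the transition state of the substituted carbon at carbon path, -0.15 e, are about the same. At the acetylated nitrogen, the charge on N8 at the transition state of the substituted carbon at carbon path, -0.29 e, is more positive than that at the transition state of the substituted carbon at nitrogen path, -0.34 e. The alkyne carbons carry a charge of -0.10 e on C6 at the transition state of the substituted carbon at carbon path and a charge of -0.15 e on C7. On the other path they carry a charge of 0.00 e on C6 at the transition state of the substituted carbon at nitrogen path and a charge of -0.24 e on C7.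

For the two products, the reaction energy in electronic energy between the separate, relaxed molecules of the two sides at ωB97M-V/def2-TZVP//B3LYP-D3(BJ)/def2-SVP in the gas phase on the substituted carbon at nitrogen path, -62.4 kcal/mol, is higher than that on the substituted carbon at carbon path, -64.1 kcal/mol. The barriers can also be read with the functional of the geometries, and there the barrier in electronic energy above the separated molecules at B3LYP-D3(BJ)/def2-SVP in the gas phase on the substituted carbon at carbon path, 7.7 kcal/mol, is higher than that on the substituted carbon at nitrogen path, 5.6 kcal/mol.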